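In `N[CH:9]=[O:2].C=[CH:6][NH2:5]>>C=[CH:6][O:2][CH:9](N)[NH2:5]` the bonds to be made are C9-N5 and O2-C6, and the bond to be broken is N5-C6, while C9-O2 drops to a single bond. The steps of its class are taken from two public data sets and computed anew: those in which the same pattern of bonds between the same elements forms, breaks and changes in order. The first reactant, `N[CH:9]=[O:2]`, is formamide. Its carbonyl carbon C9 is double-bonded to O2 and also carries one hydrogen and an unlabelled amino group. The second reactant, `C=[CH:6][NH2:5]`, is vinylamine. Its alkene carbon C6 is double-bonded to an unlabelled methylene end and also carries one hydrogen and the nitrogen N5 of an amino group, with two hydrogens on N5. The two molecules meet at four atoms: C9 and O2 of the carbonyl group, and C6 and N5 of the vinylamine. The nitrogen N5 changes its carbon partner, from C6 to C9. The oxygen O2 stays on C9 and takes up C6 as a partner of its own. No hydrogen changes its atom in this step, and neither the double bond from C6 to the methylene end nor the amino group on C9 is among the bonds that change. In the computed saddle point, the reacting atoms C9, O2, C6 and N5 form a ring of four atoms. The product, `C=[CH:6][O:2][CH:9](N)[NH2:5]`, is a single open chain with the new bonds C9-N5 and O2-C6: C9 now bears two amino groups, O2 and its hydrogen, and O2 bridges C9 and C6, which keeps its alkene link.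
Counted from the separated molecules: electronic energies, gas phase, geometries from B3LYP-D3(BJ)/def2-SVP throughout. This step's barrier reads 63.0 kcal/mol at M06-2X/def2-TZVP and 62.2 kcal/mol at ωB97M-V/def2-TZVP, a move by -0.8 kcal/mol. The class's own record, 121 steps computed alike: a median move of -1.0 kcal/mol, eight of ten from -2.4 kcal/mol to -0.1 kcal/mol: this step lies inside that span. A next step of this class computed alike: its barrier at M06-2X/def2-TZVP plus the class's median, give or take 1.4 kcal/mol, is what to expect at ωB97M-V/def2-TZVP: it held in eight of ten or more of these steps. This step's own sum, 62.0 kcal/mol, misses its barrier at ωB97M-V/def2-TZVP by 0.2 kcal/mol: within the allowance; with nothing added the two barriers lie 0.8 kcal/mol apart; this step is one of the 121 steps counted.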